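What could the forecaster see, and what not? It saw the drawn structures, the list of bonds that change, and the question put to it. It saw no energy, no length and no bond order. The structures come first: partner A is `O=[C:9]1N[C:8]1([OH:2])CO`, which bears O2, H2, C8 and C9, and partner B is `C=[C:6]=[CH2:7]`, which bears C6 and C7. In partner A, C9, the nitrogen and C8 close a ring of three atoms; C9 bears the carbonyl oxygen, and C8 bears the hydroxyl group O2-H2 and a hydroxymethyl group. Partner B is a chain of three carbons with two cumulated double bonds, C6 in the middle and C7 at one end. The product is `C=[C:6]([CH3:7])[C:9](=O)N[C:8](=[O:2])CO`. To get there, C9-C6 forms and C7-H2 forms, while O2-H2 breaks and C9-C8 breaks. As drawn, C8-O2 rises to a double bond and C7-C6 drops to a single bond. The small ring is gone in the product, and C7 ends as a methyl group.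

From this alone the forecaster reasoned toward three things. It expected a large driving force, since the small ring should open readily and a second amide carbonyl group should replace the hydroxyl-bearing carbon. The forecaster thought that such a driving force would pull the saddle point toward the reactants. It also argued that cleaving a carbon-carbon bond and carrying a hydrogen across space should pull the other way, so that the saddle point would be central. For the moving hydrogen, the forecaster pictured an ene-like transfer, in which the oxygen-hydrogen bond would be stretched less than the new carbon-hydrogen bond would still have to close. The barrier, it reasoned, should be brought down by the opening of the ring and pushed up by the need to organise four bond changes at once.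

What has to be known to test this? Where does the hydrogen stand at the saddle point, where the reacting atoms form a ring of six? On the carbon side, the optimised structure has C7-H2 measuring 1.29 Å at the transition state, against C7-H2 measuring 1.10 Å at the product end of the path. The blind forecast of 1.40 Å for C7-H2 at the transition state is 0.11 Å longer than the calculated value and counts as a hit. And the bond the hydrogen is leaving? It begins with O2-H2 measuring 0.97 Å at the reactant end of the path, and the saddle point shows O2-H2 measuring 1.27 Å at the transition state. On this oxygen side, the forecast of 1.20 Å for O2-H2 is 0.07 Å shorter than the calculated value and counts as a hit. Even so, the guess that O2-H2 would be stretched less than C7-H2 would still have to close does not hold: the lengths show the reverse.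

What of the two carbon-carbon bonds? The ring bond appears with C9-C8 measuring 1.82 Å, and the new bond to partner B with C9-C6 measuring 2.57 Å.

Lengths do not say how far a bond has changed; bond orders do. A word on their definition is needed: the bond orders are of Wiberg's kind, in the IAO basis and the charges are IAO charges. For the hydrogen, C7-H2 has covered 50% of the way to its product bond order at the transition state, and O2-H2 has covered 54% of the way to its product bond order. For the carbon skeleton, C9-C8 has covered 44% of the way to its product bond order, and C9-C6 has covered 19% of the way to its product bond order. Over the whole set, the four forming and breaking bonds have made 42% of their change in bond order on average, and the calculation assigns a synchronicity of 0.82 at the transition state. As to the sequence, along the path C7-H2 changes before C9-C6, and the path has a single stage. Where on the way from reactants to product does the saddle point then stand? The blind forecast that the transition state would be central holds: the saddle point is central.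

How high is it? An energy needs its convention before it means anything: unless something else is named, an energy here is an electronic energy at B3LYP-D3(BJ)/def2-SVP in the gas phase, and a barrier is counted from the complex of the two partners. The end of the path is reached with a -81.6 kcal/mol reaction energy in electronic energy between the minima at the two ends of the path at B3LYP-D3(BJ)/def2-SVP in the gas phase. The climb comes out as a 38.8 kcal/mol barrier in electronic energy above the complex of the two partners at B3LYP-D3(BJ)/def2-SVP in the gas phase. Set against that number, the blind forecast of 28.0 kcal/mol for the barrier in electronic energy above the complex of the two partners at B3LYP-D3(BJ)/def2-SVP in the gas phase lies 10.8 kcal/mol under the calculated value. For steps of this kind the more reliable ωB97M-V/def2-TZVP puts the barrier about 8 kcal/mol higher than B3LYP-D3(BJ)/def2-SVP does, which would make it about 47 kcal/mol for this step.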